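As drawn in `N[O:7][C:2](=O)C[CH2:5]O>>O=[C:2]1C[CH:5]1O.N[OH:7]`, the carbonyl carbon C2 bears the oxygen O7, which carries an amino group, and the hydroxyl-bearing carbon C5 bears H5 and one further hydrogen. A class here gathers steps in which the same bonds change; in this step a carbon-carbon bond forms, a hydrogen-oxygen bond forms, a carbon-hydrogen bond breaks and a carbon-oxygen bond breaks; its fellow members are steps that start from one molecule, from two public data sets, recomputed here. The sorting looks at the changing bonds and at which of them share an atom, at nothing beyond in the molecule; the members hold up to 10 non-hydrogen atoms. The reactant `N[O:7][C:2](=O)C[CH2:5]O` is an ester that joins the carboxyl carbon C2 of a hydroxy acid to the oxygen O7 of hydroxylamine. C2 and C5 stand two bonds apart, across the methylene carbon between them. Two bonds form and two break. H5 leaves C5 as C5-H5 breaks and passes to O7, where O7-H5 forms, while C2-O7 breaks and frees O7 with its amino group as hydroxylamine, `N[OH:7]`. C5-C2 forms in the same step. At the saddle point, the reacting atoms C2, O7, H5 and C5 form a ring of four atoms. The other product, `O=[C:2]1C[CH:5]1O`, is a cyclopropanone: its new three-membered ring holds C2, C5 and the methylene carbon, C2 is a ring carbonyl carbon, and C5 bears the hydroxyl group and one hydrogen. Electronic energies in the gas phase, barriers from the minimum at the reactant end of the path; both levels on geometries from B3LYP-D3(BJ)/def2-SVP. This step's barrier is 98.5 kcal/mol at B3LYP-D3(BJ)/def2-SVP and 99.9 kcal/mol at ωB97M-V/def2-TZVP: it moves by +1.4 kcal/mol. Its class, 37 steps computed alike, has a median of +2.1 kcal/mol for that change, with eight of ten from +0.9 kcal/mol to +3.9 kcal/mol: this step lies inside that span. Add the class's median to a barrier at B3LYP-D3(BJ)/def2-SVP: in eight of ten or more of these steps the sum lay within 1.8 kcal/mol of the barrier at ωB97M-V/def2-TZVP; on a next step of the class allow for as much. With nothing added this step's barriers at B3LYP-D3(BJ)/def2-SVP and at ωB97M-V/def2-TZVP lie 1.4 kcal/mol apart; adding the median gives 100.6 kcal/mol and leaves 0.7 kcal/mol: within the allowance. The 37 steps counted include this step.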